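Question: through which bond changes does the step `Fc1c[c:7]2c(cc1-c1ccncc1)[c:3]([C:2](=[O:5])[O-:10])[n:8][o:9]2>>[O:5]=[C:2]=[O:10].Fc1c[c:7]([O-:9])c([C:3]#[N:8])cc1-c1ccncc1` run, and what does it cost in energy?

The carboxylate carbon C2 sits on C3, and C3 is doubly bonded to N8 in a five-membered ring. N8 is bonded to O9, and O9 to C7 of the fused benzene ring. That benzene ring also carries a fluorine and a pyridine ring, and neither group stands on an atom that changes its bonds in the drawing. The negative charge is drawn on O10.

The step drawn here, read from left to right, is a Kemp decarboxylation, in which a 1,2-benzisoxazole-3-carboxylate loses carbon dioxide as the N-O bond breaks, drawn as one step.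

Two bonds break, C2-C3 and N8-O9. O10-C2 rises to a double bond in carbon dioxide, and C3-N8 is drawn as the triple bond of the cyano group in the product. O9 stays on C7, now with the negative charge drawn on it. For all that comes next, charges are IAO charges and bond orders are Wiberg bond orders in the IAO basis, at B3LYP-D3(BJ)/ma-def2-SVP (with p functions on hydrogen).

Which of the two breaking bonds moves ahead, and how stretched are they at the saddle point? The optimised reactant has C2-C3 at 1.53 Å at the reactant end of the path and N8-O9 at 1.41 Å. The saddle point has 1.78 Å for C2-C3 and 2.09 Å for N8-O9 at the transition state. As for the sequence, along the path N8-O9 changes before C2-C3.

How far has each bond come there? C2-C3 has made 43% of its change in bond order at the transition state, and N8-O9 has made 65% of its change in bond order. What of the new multiple bonds at that same point? The structure has a C3-N8 bond order of 2.12 and an O10-C2 bond order of 1.65.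

Where does the negative charge arrive as the ring opens? The calculation has O9 with a charge of -0.20 e at the reactant end of the path and O9 with a charge of -0.49 e at the transition state.

Does the path pause anywhere, and where does the saddle point lie between its two ends? Along the path the bonds change in one stage, and the saddle point is central.

How high is that point, and where does the step end? Here the level is ωB97M-V/def2-TZVP//B3LYP-D3(BJ)/ma-def2-SVP (with p functions on hydrogen) in a conductor-like polarizable continuum model of acetonitrile, energies are told in electronic energy and a barrier is measured from the minimum at the reactant end of the path, save where something else is named; the geometries were optimised in that medium too. The climb comes out as a barrier of 26.0 kcal/mol above the minimum at the reactant end of the path, in electronic energy at ωB97M-V/def2-TZVP//B3LYP-D3(BJ)/ma-def2-SVP (with p functions on hydrogen) in a conductor-like polarizable continuum model of acetonitrile. The step closes with a -28.6 kcal/mol reaction energy between the minima at the two ends of the path, in electronic energy at ωB97M-V/def2-TZVP//B3LYP-D3(BJ)/ma-def2-SVP (with p functions on hydrogen) in a conductor-like polarizable continuum model of acetonitrile.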